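For the bonds that have to be made and broken, go by the atom labels in `Brc1ccc([C:8]2=[CH:7][CH2:3][CH:2]=[CH:11][CH2:1]2)cc1>>Brc1ccc(-[c:8]2[cH:7][cH:3][cH:2][cH:11][cH:1]2)cc1.[H][H]`. The step drawn here, read from left to right, is a loss of dihydrogen from a cyclohexa-1,4-diene to an arene. My bench habit with any drawing is to tick off what actually has to happen. H3-C3 breaks. C1-H1 breaks. H3-H1 forms, and that new bond is the one molecule that leaves, `[H][H]`. Those are the three bonds on the list that are made or broken, and both hydrogens come off carbons of one ring.

Now the starting material, `Brc1ccc(C2=CCC=CC2)cc1`, with its labels: `Brc1ccc([C:8]2=[CH:7][CH2:3][CH:2]=[CH:11][CH2:1]2)cc1`. Walk round the six-membered carbon ring and you meet C8, C7, C3, C2, C11 and C1, and then C8 again. The drawing has two double bonds in that ring, C7-C8 and C11-C2. Between them stand the two methylene carbons, C3 and C1. C3 is joined to C7 and C2, and C1 is joined to C11 and C8. The two methylene carbons are linked through C2 and C11 on one side and through C7 and C8 on the other. Each of them carries two hydrogens: H3 is one of the pair on C3, H1 is one of the pair on C1, and the partner hydrogen on each carbon stays in place.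

What sits around those reacting carbons? C3 bears hydrogens alone, and its neighbours C7 and C2 each carry one hydrogen. On the other side, C11 carries one hydrogen, while C8, the neighbour of C1, carries the substituent of this molecule: a benzene ring with bromine at the position opposite its link to C8. That bromophenyl ring has no bond on the list of changes.

The rest of the bookkeeping is in the ring. C3-C7, C3-C2, C8-C1 and C1-C11 are drawn single in the starting material and gain double-bond character. C7-C8 and C11-C2 are drawn double there and go down in bond order. The ring ends up as an arene, and the product, `Brc1ccc(-[c:8]2[cH:7][cH:3][cH:2][cH:11][cH:1]2)cc1`, is two benzene rings joined through C8, with the bromine still in its place.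

Counted from the minimum at the reactant end of the path, the energies are electronic, at B3LYP-D3(BJ)/def2-SVP in the gas phase; how far a bond has come is measured by the share made of its change in Wiberg bond order from end to end of the path. The barrier comes to 46.0 kcal/mol, the reaction energy to -2.9 kcal/mol. At the saddle point H3-H1 measures 1.03 Å (bond order 0.42), H3-C3 measures 1.51 Å (bond order 0.45) and C1-H1 measures 1.50 Å (bond order 0.46). The 45 steps of its class, computed alike, have a median of 47% for how far the three forming and breaking bonds have come at the saddle point, and eight of ten lie between 46% and 48%; here it is 48% on the mean: this step lies at the upper edge of that span. Up to a reaction energy of -3.4 kcal/mol, their median, these steps make up the more downhill half, with saddle points at a median of 46%; the other half at 48%: in this class the bonds have come less far at the saddle points of the more downhill steps; this step is of the less downhill half. Over 87 classes computed alike the classes' saddle points lie at a median of 27% in the most downhill third of the classes, by their median reaction energies (-107.9 kcal/mol to -31.5 kcal/mol), of 39% in the middle third and of 51% in the third at the uphill end (-9.5 kcal/mol to +39.7 kcal/mol); this step's class, at -3.4 kcal/mol, stands in the last third; for related steps textbooks know this direction, the more downhill the earlier the saddle point, as the Hammond postulate.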